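In `C[S:1][O:3][CH2:4][C:8]#[C:2]COC(C)=O` a methyl group sits on S1, and S1 is bonded to O3. O3 is bonded to the methylene carbon C4, which stands next to the alkyne carbon C8. The other alkyne carbon, C2, carries a methylene group that bears the ester oxygen. The step as drawn is `CC(=O)OC[C:2]#[C:8][CH2:4][O:3][S:1]C>>CC(=O)OC[C:2]([S@:1](C)=[O:3])=[C:8]=[CH2:4]`. As drawn, from left to right, this step is a [2,3]-sigmatropic rearrangement of a propargylic sulfenate to an allenyl sulfoxide. C2-S1 forms, C4-O3 breaks, C2-C8 drops to a double bond, C8-C4 rises to a double bond and O3-S1 rises to a double bond. The reacting atoms S1, O3, C4, C8 and C2 form a ring of five atoms at the transition state. The product carries a sulfinyl group on C2, at one end of an allene that runs through C8 to C4.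

From the structures one would expect no charges or radicals to appear along the way. The forecaster reasoned that the cost of the barrier should lie in geometry. The linear alkyne would have to bend for C2 to reach sulfur, and C4-O3 would have to stretch. Sulfur was expected to engage the alkyne readily as a soft nucleophile. The forecaster reasoned that the weak sulfur-oxygen single bond would give way to a much stronger linkage in the sulfoxide. It reasoned that this gain should outweigh the cost of turning an alkyne into an allene, and that the step should be clearly exothermic.

Any figure for this climb needs a convention. Unless something else is named, barriers are counted from the reactant at its lowest located minimum and given in electronic energy, in the gas phase, at ωB97M-V/def2-TZVP//B3LYP-D3(BJ)/def2-SVP. For this step the calculation gives a barrier that comes to 20.1 kcal/mol above the reactant at its lowest located minimum, in electronic energy at ωB97M-V/def2-TZVP//B3LYP-D3(BJ)/def2-SVP in the gas phase. On the height of the climb: the blind forecast of 18.0 kcal/mol for the barrier in electronic energy above the reactant at its lowest located minimum at ωB97M-V/def2-TZVP//B3LYP-D3(BJ)/def2-SVP in the gas phase came out 2.1 kcal/mol too low. The minimum at the reactant end of the path is a starting point of its own, and from there the count yields a barrier that comes to 20.1 kcal/mol above the minimum at the reactant end of the path, in electronic energy at ωB97M-V/def2-TZVP//B3LYP-D3(BJ)/def2-SVP in the gas phase.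

Now the same structures at other levels. One set of structures, the saddle point and the minima on both sides as optimised at B3LYP-D3(BJ)/def2-SVP, gives a barrier in electronic energy above the reactant at its lowest located minimum in the gas phase of 20.8 kcal/mol at B3LYP-D3(BJ)/def2-SVP, 15.2 kcal/mol at B3LYP-D3(BJ)/def2-TZVP, 20.6 kcal/mol at PBE0-D3(BJ)/def2-SVP and 20.1 kcal/mol at ωB97M-V/def2-TZVP. Two shifts measure the distance from the level of the geometry. With B3LYP-D3(BJ)/def2-SVP as the reference, B3LYP-D3(BJ)/def2-TZVP//B3LYP-D3(BJ)/def2-SVP gives a barrier, counted from the reactant at its lowest located minimum, that is 5.6 kcal/mol lower, in electronic energy in the gas phase. In the second comparison, with B3LYP-D3(BJ)/def2-SVP as the reference, PBE0-D3(BJ)/def2-SVP//B3LYP-D3(BJ)/def2-SVP moves the barrier, counted from the reactant at its lowest located minimum, by no more than 0.2 kcal/mol, in electronic energy in the gas phase: the two values count as about the same.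

What remains is where the step leads. The path has a reaction energy that comes to -2.2 kcal/mol between the minima at the two ends of the path, in electronic energy at ωB97M-V/def2-TZVP//B3LYP-D3(BJ)/def2-SVP in the gas phase. The path also carries a reaction energy that comes to 6.9 kcal/mol between the minima at the two ends of the path, in electronic energy at B3LYP-D3(BJ)/def2-SVP in the gas phase. The step shows a reaction energy that comes to -4.3 kcal/mol between the reactant and the product, each at its lowest located minimum, in electronic energy at ωB97M-V/def2-TZVP//B3LYP-D3(BJ)/def2-SVP in the gas phase. The blind forecast of -20.0 kcal/mol for the reaction energy in electronic energy between the reactant and the product, each at its lowest located minimum at ωB97M-V/def2-TZVP//B3LYP-D3(BJ)/def2-SVP in the gas phase came out 15.7 kcal/mol too low.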